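`CCn1nccc1Oc1c(ncc(c1)[CH2:1][C@@H:2]1[CH2:8][CH2:3][C@@:6]([CH2:7][CH2:4]1)([OH:9])[CH3:5])NC(=O)NC`

A pyrazole ring with an ethyl group on one nitrogen is joined through an ether oxygen to a pyridine ring. That pyridine holds a methylurea chain on the carbon next to its ring nitrogen, and a methylene bridge, C1, leads from it to a cyclohexane ring at C2. Across the cyclohexane from C2 stands C6, which holds both the methyl carbon C5 and the hydroxyl oxygen O9.

`CCn1nccc1Oc1c(ncc(c1)[CH2:1][C@@H:2]1[CH2:8][CH2:3][C@@:6]([CH2:7][CH2:4]1)([OH:9])[CH3:5])NC(=O)NC`

The moving part is the cyclohexane ring itself, C2-C4-C7-C6-C3-C8, and the aromatic rings lie outside it. What happens here is a cyclohexane ring leaving its chair. The ring begins as a chair and finishes as a twist-boat. The chair is the one in which C1 on C2 is equatorial, C5 on C6 is equatorial and O9 on C6 is axial. The neural network potential OrbMol v2 provided the energies and geometries.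

The forecaster began from a fairly comfortable chair, in which the axial position of the small oxygen O9 cost only mild contacts with axial hydrogens across the ring. Leaving that chair meant passing through a half-chair-like region where several ring torsions approached eclipsing, and parent cyclohexane served as the yardstick for both the barrier and the end state. The substituents were judged to change this only slightly, since C2 and C6 sat across the ring from each other and the twist form could keep the large arm on C2 pointing outward. The quaternary C6 was held to be the main perturbation, as its geminal methyl and hydroxyl stiffened the nearby torsions and added gauche contacts on eclipsing, which nudged the barrier up a little. Against that, the oxygen was seen to lose its diaxial contacts as the ring distorted, which gave back a little and slightly lowered the end state. The pyridine, urea and pyrazole parts were treated as spectators, and no new internal hydrogen bond from O9 was foreseen, since the arm pointed away from it. The forecaster therefore committed to a barrier near the parent value and an end state slightly below the parent's relative energy.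

Whether this chair is the lower of the two was not computed. The zero is the starting minimum, with gas-phase electronic energy, unless noted. The ring faces a climb of 11.3 kcal/mol in electronic energy to the saddle point. A single initial conformer underlies the barrier. For the barrier in electronic energy the forecast was 10.6 kcal/mol, 0.7 kcal/mol too low. The same step carries 11.9 kcal/mol as the free energy of activation at 298 K (low modes treated after Grimme). The potential imitates ωB97M-V/def2-TZVPD. Counted from the start, the final form is 5.7 kcal/mol higher in electronic energy. The guess for the end minus the start in electronic energy, 5.2 kcal/mol, ended up 0.5 kcal/mol too low. In free energy at 298 K, end minus start is 6.0 kcal/mol. The total pucker of the ring goes from 0.56 Å in the chair to 0.59 Å at the saddle and to 0.79 Å in the twist-boat. The opposite chair lies beyond this step and was left out.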